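The bonds to be made and broken stand in the labelled reaction `O=[N+]([O-])c1ccc([N+:9](=[CH2:2])[CH-:6]/[CH:1]=[CH:7]\[CH3:5])cc1>>O=[N+]([O-])c1ccc([N:9]([CH3:2])/[CH:6]=[CH:1]\[CH:7]=[CH2:5])cc1`: H5-C2 forms and H5-C5 breaks. As drawn, from left to right, this step is a [1,6] shift of hydrogen from a methyl group, cis to the dipole on the far carbon of the vinyl group, to the methylene end of a vinyl azomethine ylide, giving an N-methyl-1-aminodiene. The hydrogen H5 leaves C5, the terminal carbon of the chain, and arrives on C2, the methylene carbon attached to N9. The carbon skeleton keeps its connections, but its drawn bonds change: C5-C7 rises to a double bond, C1-C6 rises to a double bond, C7-C1 drops to a single bond and N9-C2 drops to a single bond. The formal charges on N9 and C6 of the reactant are absent from the product, while the nitro group on the aryl ring is drawn alike on both sides. How high is the saddle point between these two structures? Is that height one number, or does it move with the kind of energy in which it is quoted? And from which minimum is it counted?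

A convention has to come first: unless something else is named, barriers are counted from the reactant at its lowest located minimum and given in electronic energy, in the gas phase, at ωB97M-V/def2-TZVP//B3LYP-D3(BJ)/def2-SVP. On that footing, the transfer of H5 meets a barrier that comes to 4.8 kcal/mol in electronic energy above the reactant at its lowest located minimum at ωB97M-V/def2-TZVP//B3LYP-D3(BJ)/def2-SVP in the gas phase. The kinds of energy can now be taken in turn, beginning from this bare electronic value. With zero-point energy included, the step presents a barrier that comes to 3.9 kcal/mol in electronic energy with zero-point energy above the reactant at its lowest located minimum at ωB97M-V/def2-TZVP//B3LYP-D3(BJ)/def2-SVP in the gas phase. As a shift, the barrier, counted from the reactant at its lowest located minimum, moves by 0.9 kcal/mol when electronic energy with zero-point energy takes the place of electronic energy at B3LYP-D3(BJ)/def2-SVP in the gas phase: the two values count as about the same. Enthalpy is the next kind, and the step then presents a barrier that comes to 2.7 kcal/mol in enthalpy above the reactant at its lowest located minimum at ωB97M-V/def2-TZVP//B3LYP-D3(BJ)/def2-SVP in the gas phase. Seen as a change, the barrier, counted from the reactant at its lowest located minimum, falls by 2.1 kcal/mol when enthalpy takes the place of electronic energy at B3LYP-D3(BJ)/def2-SVP in the gas phase. The harmonic treatment of free energy brings a barrier that comes to 6.2 kcal/mol in free energy (harmonic, 1 atm) above the reactant at its lowest located minimum at ωB97M-V/def2-TZVP//B3LYP-D3(BJ)/def2-SVP in the gas phase. Seen in the same way, the barrier, counted from the reactant at its lowest located minimum, rises by 1.4 kcal/mol when free energy (harmonic, 1 atm) takes the place of electronic energy at B3LYP-D3(BJ)/def2-SVP in the gas phase. Treating the low modes after Grimme leads to a barrier that comes to 5.4 kcal/mol in free energy (low modes after Grimme, 1 atm) above the reactant at its lowest located minimum at ωB97M-V/def2-TZVP//B3LYP-D3(BJ)/def2-SVP in the gas phase.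

A standard state names the pressure or the concentration at which each species is taken to stand when a free energy is quoted; for dissolved species that reference is a fixed concentration. On the concentration scale, the harmonic treatment arrives at a barrier that comes to 6.2 kcal/mol in free energy (harmonic, 1 M) above the reactant at its lowest located minimum at ωB97M-V/def2-TZVP//B3LYP-D3(BJ)/def2-SVP in the gas phase. The same scale, with the low modes after Grimme, carries a barrier that comes to 5.4 kcal/mol in free energy (low modes after Grimme, 1 M) above the reactant at its lowest located minimum at ωB97M-V/def2-TZVP//B3LYP-D3(BJ)/def2-SVP in the gas phase.

There remains the starting point of the count. The path sets out from a minimum at its reactant end, and that minimum serves as a zero of its own. The same saddle point then carries a barrier that comes to 4.6 kcal/mol in electronic energy above the minimum at the reactant end of the path at ωB97M-V/def2-TZVP//B3LYP-D3(BJ)/def2-SVP in the gas phase.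

Where does the step lead? The step shows a -29.4 kcal/mol reaction energy in electronic energy between the minima at the two ends of the path at B3LYP-D3(BJ)/def2-SVP in the gas phase. The path ends with a -33.2 kcal/mol reaction energy in electronic energy between the minima at the two ends of the path at ωB97M-V/def2-TZVP//B3LYP-D3(BJ)/def2-SVP in the gas phase.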